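`COC(=O)C[C:5]1=[CH:2][C@H:6](C)[O:9][C:4](=O)[CH2:8]1`

Take the ring first, and read it with me. C6 carries a methyl group and the ring oxygen O9. C4 is the carbonyl carbon, bound to O9 and to the methylene carbon C8. C5 is double-bonded to C2 and carries the side chain with the ester group. The ring has six members.

Here is the step, with its reacting atoms labelled: `COC(=O)C[C:5]1=[CH:2][C@H:6](C)[O:9][C:4](=O)[CH2:8]1>>COC(=O)C[C:5](/[CH:2]=[CH:6]\C)=[CH2:8].O=[C:4]=[O:9]`

As drawn, from left to right, this step is a retro-hetero-Diels-Alder loss of carbon dioxide from a 3,6-dihydro-2-pyranone to a diene.

Which bonds change? C8-C4 and C6-O9 break. C5-C2 drops to a single bond, while C8-C5, C2-C6 and O9-C4 each rise to a double bond.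

What would you expect from the structures alone? The forecaster reasoned that the loss of a very stable small molecule would be the only drive here. It reasoned that two sigma bonds would have to be well stretched before the new pi bonds formed. It judged that the ester side chain on C5 would not lower the barrier much. The methyl group on C6 should give only a small stabilization of the new C2-C6 double bond. The forecaster judged that breaking a carbon-oxygen and a carbon-carbon sigma bond would be costly, and that the conjugated diene and the strong second carbonyl pi bond of carbon dioxide would more than pay that back.

So how high is the barrier? One convention first: unless something else is named, an energy here is an electronic energy at ωB97M-V/def2-TZVP on geometries from B3LYP-D3(BJ)/def2-SVP in the gas phase, and a barrier is counted from the reactant at its lowest located minimum. For this saddle point the calculation gives a 48.1 kcal/mol barrier in electronic energy above the reactant at its lowest located minimum at ωB97M-V/def2-TZVP//B3LYP-D3(BJ)/def2-SVP in the gas phase.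

The blind forecast of 40.0 kcal/mol for the barrier in electronic energy above the reactant at its lowest located minimum at ωB97M-V/def2-TZVP//B3LYP-D3(BJ)/def2-SVP in the gas phase was 8.1 kcal/mol too low.

Now you can walk through the kinds of energy, one at a time. What does zero-point energy do? You get a 46.0 kcal/mol barrier in electronic energy with zero-point energy above the reactant at its lowest located minimum at ωB97M-V/def2-TZVP//B3LYP-D3(BJ)/def2-SVP in the gas phase. And what about enthalpy? The step shows a 46.1 kcal/mol barrier in enthalpy above the reactant at its lowest located minimum at ωB97M-V/def2-TZVP//B3LYP-D3(BJ)/def2-SVP in the gas phase. What about free energy, with every mode harmonic? Here you read a 46.9 kcal/mol barrier in free energy (harmonic, 1 atm) above the reactant at its lowest located minimum at ωB97M-V/def2-TZVP//B3LYP-D3(BJ)/def2-SVP in the gas phase. And with the low modes treated separately? The calculation arrives at a 46.4 kcal/mol barrier in free energy (low modes after Grimme, 1 atm) above the reactant at its lowest located minimum at ωB97M-V/def2-TZVP//B3LYP-D3(BJ)/def2-SVP in the gas phase.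

The standard state of a free energy for a dissolved species is a concentration of a mole per litre, in place of a pressure of an atmosphere for a gas. Two values belong to that choice. One is a 46.9 kcal/mol barrier in free energy (harmonic, 1 M) above the reactant at its lowest located minimum at ωB97M-V/def2-TZVP//B3LYP-D3(BJ)/def2-SVP in the gas phase. The other is a 46.4 kcal/mol barrier in free energy (low modes after Grimme, 1 M) above the reactant at its lowest located minimum at ωB97M-V/def2-TZVP//B3LYP-D3(BJ)/def2-SVP in the gas phase.

From where do you start the count? The minimum at the reactant end of the path is a starting point of its own. On that footing the step shows a 46.9 kcal/mol barrier in electronic energy above the minimum at the reactant end of the path at ωB97M-V/def2-TZVP//B3LYP-D3(BJ)/def2-SVP in the gas phase.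

Where does the step lead? It ends on a reaction energy of 2.1 kcal/mol in electronic energy between the minima at the two ends of the path at ωB97M-V/def2-TZVP//B3LYP-D3(BJ)/def2-SVP in the gas phase. Beside that stands a reaction energy of 0.6 kcal/mol in electronic energy between the minima at the two ends of the path at B3LYP-D3(BJ)/def2-SVP in the gas phase. Last comes a reaction energy of 8.9 kcal/mol in electronic energy between the separate, relaxed molecules of the two sides at ωB97M-V/def2-TZVP//B3LYP-D3(BJ)/def2-SVP in the gas phase.

The blind forecast of -8.0 kcal/mol for the reaction energy in electronic energy between the separate, relaxed molecules of the two sides at ωB97M-V/def2-TZVP//B3LYP-D3(BJ)/def2-SVP in the gas phase was 16.9 kcal/mol too low.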